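Notes on one substitution step, for later. The forecaster had the structures, the bonds that change, the level and the medium to look at, and it had none of the calculation's numbers. The reaction as drawn: `c1cc[n:3]cc1.CO[CH2:2][Br:5]>>CO[CH2:2][n+:3]1ccccc1.[Br-:5]`. The step drawn here, read from left to right, is a Menshutkin-type alkylation of an azine at nitrogen by an alkyl halide. Partner A is `c1cc[n:3]cc1`, which bears N3, and partner B is `CO[CH2:2][Br:5]`, which bears C2 and Br5.

Reading the drawing first. Partner A is a six-membered ring with one nitrogen, N3, and that nitrogen carries no substituent. In partner B the methylene carbon C2 carries Br5 and an oxygen, and that oxygen carries a methyl group. On the product side N3 carries the formal positive charge, and Br5 stands alone as an anion. N3-C2 forms and C2-Br5 breaks.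

Now the forecast, told as reasoning from those structures. The forecaster reasoned that the oxygen on C2 should stabilise positive charge building on that carbon. It argued that C2 should then loosen its hold on bromine early on. The forecaster judged partner A a moderate nucleophile with an open approach to C2. Bromide should leave well. The polar medium should help the separating charge. The forecaster inferred a barrier lowered by the help of the oxygen. For the geometry, the forecaster expected C2-Br5 to be stretched at the transition state. N3-C2 should still be unfinished there. The forecaster thought the oxygen's help and a favourable reaction should pull the transition state toward the reactants. It thought the stretching of C2-Br5 should push back against that pull. The forecaster concluded that the transition state would be central.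

Now the calculation. Energies are given in free energy (harmonic, 1 atm) at B3LYP-D3(BJ)/def2-TZVP//B3LYP-D3(BJ)/ma-def2-SVP (with p functions on hydrogen) in a conductor-like polarizable continuum model of acetonitrile, unless something else is named, and a barrier is counted from the complex of the two partners; the geometries were optimised in that medium too. The climb is the first thing to settle. The optimised path has a barrier in free energy (harmonic, 1 atm) above the complex of the two partners at B3LYP-D3(BJ)/def2-TZVP//B3LYP-D3(BJ)/ma-def2-SVP (with p functions on hydrogen) in a conductor-like polarizable continuum model of acetonitrile that comes to 6.2 kcal/mol. The blind forecast of 14.0 kcal/mol for the barrier in free energy (harmonic, 1 atm) above the complex of the two partners at B3LYP-D3(BJ)/def2-TZVP//B3LYP-D3(BJ)/ma-def2-SVP (with p functions on hydrogen) in a conductor-like polarizable continuum model of acetonitrile lies 7.8 kcal/mol over the calculated value. Over the whole step the calculation has a -14.6 kcal/mol reaction energy in free energy (harmonic, 1 atm) between the minima at the two ends of the path at B3LYP-D3(BJ)/def2-TZVP//B3LYP-D3(BJ)/ma-def2-SVP (with p functions on hydrogen) in a conductor-like polarizable continuum model of acetonitrile. The path runs in one stage.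

What does it cost to bring each partner into its shape at the saddle point? The electronic distortion energy of partner A at B3LYP-D3(BJ)/ma-def2-SVP (with p functions on hydrogen) in a conductor-like polarizable continuum model of acetonitrile, 0.1 kcal/mol, is smaller than that of partner B, 7.4 kcal/mol. Against that cost stands an electronic interaction energy of -5.9 kcal/mol between the two distorted partners at the transition state at B3LYP-D3(BJ)/ma-def2-SVP (with p functions on hydrogen) in a conductor-like polarizable continuum model of acetonitrile.

On to the geometry, with the bond that breaks. The starting structure has C2-Br5 measuring 2.08 Å at the reactant end of the path. Next comes C2-Br5 measuring 2.56 Å at the transition state. The forecast of 2.45 Å for C2-Br5 is 0.11 Å shorter than the calculated value and counts as a hit. For the bond that forms, the computed structure has N3-C2 measuring 2.48 Å. The forecast of 2.15 Å for N3-C2 is 0.33 Å shorter than the calculated value. The finished cation has N3-C2 measuring 1.50 Å at the product end of the path.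

Lengths alone leave the electrons open. Bond orders are Wiberg bond orders in the IAO basis and charges are IAO charges, at B3LYP-D3(BJ)/ma-def2-SVP (with p functions on hydrogen). What happens on the bromine? The calculation has a charge of -0.25 e on Br5 at the reactant end of the path, then a charge of -0.68 e on Br5 at the transition state. For the nitrogen the pair is a charge of -0.32 e on N3 at the reactant end of the path and a charge of -0.26 e on N3 at the transition state. Between the two molecules, partner A has given up 0.12 e of charge at the transition state, and partner B has taken up 0.12 e of charge at the transition state.

How far have the two bonds come? The saddle structure carries N3-C2 with a bond order of 0.14 at the transition state and C2-Br5 with a bond order of 0.40. N3-C2 stands at 14% of its change in bond order, and C2-Br5 stands at 53% of its change in bond order. The two forming and breaking bonds have made 34% of their change in bond order on average, with a synchronicity of 0.43 at the transition state. The blind forecast that the transition state would be central does not hold: the transition state is early.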